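Question: how high is the barrier of the cycloaddition `Br[C:9]([CH:5]=[CH2:3])=[CH2:8].C[C:6]([N+](=O)[O-])=[CH2:2]>>C[C@:6]1([N+](=O)[O-])[CH2:8][C:9](Br)=[CH:5][CH2:3][CH2:2]1` when the optimised geometries are kept and the level of theory is exchanged?

The bonds change in a ring of six atoms at the saddle point: C3, C5, C9 and C8 of the diene `[CH2:3]=[CH:5][C:9](=[CH2:8])Br`, C6 and C2 of the alkene `[CH2:2]=[C:6](C)[N+](=O)[O-]`. The bromine sits on C9, and C6 carries both the methyl group and the nitro group. Two bonds form. C3-C2 is a new bond between two methylene ends, and C8-C6 is a new bond from a methylene end to the substituted carbon. Inside the diene, C3-C5 drops to a single bond and C9-C8 drops to a single bond, while C5-C9 rises to a double bond. In the alkene, C2-C6 drops to a single bond. The product `C[C@@]1([N+](=O)[O-])CCC=C(Br)C1` is a cyclohexene that keeps the bromine on its double bond. The approach located by the calculation is the endo one.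

The saddle point and the minima on both sides were optimised at B3LYP-D3(BJ)/def2-SVP in the gas phase. Every other level enters as a single point on those geometries. Two things are open. What barrier does each level assign to this step? What reaction energy goes with it?

A convention comes before any energy: unless something else is named, an energy here is an electronic energy at B3LYP-D3(BJ)/def2-SVP in the gas phase, and a barrier is counted from the separated molecules.

Now the barriers, one level after another: on the geometries optimised at B3LYP-D3(BJ)/def2-SVP, the saddle point's and those of the minima on both sides, the barrier in electronic energy above the separated molecules in the gas phase comes to 11.2 kcal/mol at B3LYP-D3(BJ)/def2-SVP, 13.1 kcal/mol at PBE0-D3(BJ)/def2-TZVP and 15.6 kcal/mol at ωB97X-D/def2-SVP.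

The reaction energies follow in the same order of levels. At the geometry's own level the calculation finds a -49.9 kcal/mol reaction energy in electronic energy between the separate, relaxed molecules of the two sides at B3LYP-D3(BJ)/def2-SVP in the gas phase. The next level yields a -53.1 kcal/mol reaction energy in electronic energy between the separate, relaxed molecules of the two sides at PBE0-D3(BJ)/def2-TZVP//B3LYP-D3(BJ)/def2-SVP in the gas phase. The remaining level comes out with a -57.6 kcal/mol reaction energy in electronic energy between the separate, relaxed molecules of the two sides at ωB97X-D/def2-SVP//B3LYP-D3(BJ)/def2-SVP in the gas phase.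

What remains is the shift of the barrier against the geometry's own level. Going from B3LYP-D3(BJ)/def2-SVP to PBE0-D3(BJ)/def2-TZVP//B3LYP-D3(BJ)/def2-SVP, in electronic energy in the gas phase, raises the barrier, counted from the separated molecules, by 1.9 kcal/mol. Going from B3LYP-D3(BJ)/def2-SVP to ωB97X-D/def2-SVP//B3LYP-D3(BJ)/def2-SVP, in electronic energy in the gas phase, raises the barrier, counted from the separated molecules, by 4.4 kcal/mol.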